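One group is all that separates our two structures on the board: the methoxy group of `COc1ccoc1` gives way to the cyano group of `N#Cc1ccoc1`, and the partner, `O=Cc1cccs1`, stays as it is. Let us write the labelled step out once for the methoxy member: `CO[c:4]1[cH:8][cH:3]o[cH:5]1.c1csc([CH:6]=[O:7])c1>>CO[C:4]1=[CH:8][C@@H:3]2O[C@H:5]1[O:7][C@H:6]2c1cccs1`.

Now we read it. Two bonds form, C3-C6 and C5-O7, and C6 and O7 are the two ends of the aldehyde's double bond. The ring oxygen stays bonded to both C3 and C5 and ends up as a bridge. The thiophene ring on C6 stays untouched as drawn. The group we changed stands on C4. That carbon gains no new bond of its own, and it is the direct neighbour of C5. C3 lies two bonds from C4, through C8.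

That leaves us some open questions. What does this one change do to the barrier? How far has each new bond come at the transition state of each member? How evenly do the bonds change, and where does the step end?

Let us fix our convention for energies: barriers are counted from the separated molecules; unless something else is named they are given in electronic energy, in the gas phase, at ωB97M-V/def2-TZVP//B3LYP-D3(BJ)/def2-SVP. Now the barrier, and in the calculation going from the methoxy member to the cyano member raises the barrier in electronic energy above the separated molecules at ωB97M-V/def2-TZVP//B3LYP-D3(BJ)/def2-SVP in the gas phase by 2.3 kcal/mol, from 27.3 kcal/mol to 29.6 kcal/mol.

We turn to the two transition states. Each one is exo, with the reacting atoms in a ring of six atoms. For the question of how far a bond has come, bond orders are Wiberg bond orders in the IAO basis, at B3LYP-D3(BJ)/def2-SVP. The group stands next to C5. The bond we ask about now is C5-O7. In the optimised structures, the share of its change in bond order that C5-O7 has made at the transition state of the cyano member, 56%, is larger than that at the transition state of the methoxy member, 45%. Then we go across the ring to C3-C6, and here the share of its change in bond order that C3-C6 has made at the transition state of the methoxy member, 63%, is larger than that at the transition state of the cyano member, 54%. Looking inside the cyano member alone, C5-O7 and C3-C6 are about equally far along at the transition state of the cyano member. What about the two new bonds as a pair? Computed over both, the mean share of their change in bond order that the two forming bonds have made at the transition state of the methoxy member, 54%, and that at the transition state of the cyano member, 55%, are about the same. And how evenly do they change? On that the calculation has the synchronicity at the transition state of the cyano member, 0.98, is larger than that at the transition state of the methoxy member, 0.84.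

Where do these saddle points sit along the path? We find that the transition state is central in both members.

Now the end of the step. In the products `CO[C:4]1=[CH:8][C@@H:3]2O[C@H:5]1[O:7][C@H:6]2c1cccs1` and `N#C[C:4]1=[CH:8][C@H:3]2O[C@@H:5]1[O:7][C@@H:6]2c1cccs1`, C8-C4 is drawn as a double bond, and C3-C8, C4-C5 and C6-O7 as single bonds. Between the two sides of the step, the calculation has it that the reaction energy in electronic energy between the separate, relaxed molecules of the two sides at ωB97M-V/def2-TZVP//B3LYP-D3(BJ)/def2-SVP in the gas phase for the methoxy member, -0.6 kcal/mol, is lower than that for the cyano member, 5.8 kcal/mol.

We come back to the bond beside the group. Does the progress of C5-O7 at the transition state go along with the barrier here?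

In this pair the lower barrier in electronic energy above the separated molecules at ωB97M-V/def2-TZVP//B3LYP-D3(BJ)/def2-SVP in the gas phase goes with the smaller share of its change in bond order that C5-O7 has made at the transition state.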